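`C=CC[N:1]=[N+:3]=[N-:7].FC(F)(F)[C:2]#[CH:4]`

Two bonds have to be made: N1-C2 forms and N7-C4 forms. No bond is marked as breaking. The partners are the azide `C=CCN=[N+]=[N-]` and the alkyne `C#CC(F)(F)F`, and with labels the step is `C=CC[N:1]=[N+:3]=[N-:7].FC(F)(F)[C:2]#[CH:4]>>C=CC[n:1]1[n:3][n:7][cH:4][c:2]1C(F)(F)F`.

Which atom carries which group? N1 is the azide nitrogen that bears the allyl group, N3 is the middle nitrogen, and N7 is the terminal one. C2 is the alkyne carbon that bears the trifluoromethyl group, and C4 is the alkyne carbon with the hydrogen. So the substituted nitrogen meets the substituted carbon, and the two unsubstituted ends meet each other.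

What does the product look like? In `C=CC[n:1]1[n:3][n:7][cH:4][c:2]1C(F)(F)F` the atoms N1, N3, N7, C4 and C2 make up a five-membered ring, with the allyl group and the trifluoromethyl group on neighbouring ring atoms. The triple bond of the alkyne is gone as drawn, and the allyl double bond is left as it was.

Where do the structures come from? The saddle point and the minima on both sides were optimised at B3LYP-D3(BJ)/def2-SVP in the gas phase, and every other level enters as a single point on those structures. A convention is needed from here on: unless something else is named, an energy here is an electronic energy at B3LYP-D3(BJ)/def2-SVP in the gas phase, and a barrier is counted from the separated molecules.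

How high is the barrier at the level of the geometries? The optimisation leads to a barrier in electronic energy above the separated molecules at B3LYP-D3(BJ)/def2-SVP in the gas phase that comes to 8.5 kcal/mol.

What do the other three levels make of the same saddle point? One single point yields a barrier in electronic energy above the separated molecules at B3LYP/6-31G(d)//B3LYP-D3(BJ)/def2-SVP in the gas phase that comes to 13.7 kcal/mol. The next level in the series has a barrier in electronic energy above the separated molecules at M06-2X/6-311+G(d,p)//B3LYP-D3(BJ)/def2-SVP in the gas phase that comes to 14.0 kcal/mol. For the remaining one the calculation finds a barrier in electronic energy above the separated molecules at ωB97X-D/def2-TZVP//B3LYP-D3(BJ)/def2-SVP in the gas phase that comes to 17.5 kcal/mol.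

How much energy lies between the two sides? At the geometries' own level the ring closure comes with a reaction energy in electronic energy between the separate, relaxed molecules of the two sides at B3LYP-D3(BJ)/def2-SVP in the gas phase that comes to -79.8 kcal/mol. The single points give, in the same order of levels, a reaction energy in electronic energy between the separate, relaxed molecules of the two sides at B3LYP/6-31G(d)//B3LYP-D3(BJ)/def2-SVP in the gas phase that comes to -74.7 kcal/mol, then a reaction energy in electronic energy between the separate, relaxed molecules of the two sides at M06-2X/6-311+G(d,p)//B3LYP-D3(BJ)/def2-SVP in the gas phase that comes to -78.4 kcal/mol, and a reaction energy in electronic energy between the separate, relaxed molecules of the two sides at ωB97X-D/def2-TZVP//B3LYP-D3(BJ)/def2-SVP in the gas phase that comes to -77.3 kcal/mol.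

How far does each barrier stand from that of the geometries' own level? Set against B3LYP-D3(BJ)/def2-SVP, B3LYP/6-31G(d)//B3LYP-D3(BJ)/def2-SVP raises the barrier, counted from the separated molecules, by 5.2 kcal/mol, both in electronic energy in the gas phase. Set against B3LYP-D3(BJ)/def2-SVP, M06-2X/6-311+G(d,p)//B3LYP-D3(BJ)/def2-SVP raises the barrier, counted from the separated molecules, by 5.5 kcal/mol, both in electronic energy in the gas phase. Set against B3LYP-D3(BJ)/def2-SVP, ωB97X-D/def2-TZVP//B3LYP-D3(BJ)/def2-SVP raises the barrier, counted from the separated molecules, by 9.0 kcal/mol, both in electronic energy in the gas phase.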